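`C[C:6]1(N)CC(N)[CH:1]1[OH:7]`

I start with the ring in which everything happens. The reacting atoms C6, C1, O7 and H7 close a ring of four at the transition state. I want that ring clear in my head.

The reactant is `C[C:6]1(N)CC(N)[CH:1]1[OH:7]`. It is a cyclobutane. C6 is a ring carbon that carries a methyl group and an amino group. C1 is its ring neighbour and carries the hydroxyl group, O7 with H7 on it. Going the other way round from C6 I meet a methylene carbon, then a carbon with the second amino group, and then C1 again.

The product is `C[CH:6](N)CC(N)[CH:1]=[O:7]`. The carbocycle is gone. C1 is now an aldehyde carbon, and C6 holds the former H7.

I list the bonds. C6-C1 breaks, which opens the cyclobutane. O7-H7 breaks. C6-H7 forms. C1-O7 rises to a double bond. Two bonds break and one forms. The hydrogen leaves the oxygen and ends on the carbon that has just been cut loose from C1.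

Now my questions. Where on the path does the transition state lie? How far has each bond come there? How high is the barrier? Is there one stage, or is there a halt on the way?

I need conventions for what comes next. On bond orders: the bond orders are of Wiberg's kind, in the IAO basis. On energies: unless something else is named, an energy here is an electronic energy at B3LYP-D3(BJ)/def2-SVP in the gas phase, and a barrier is counted from the minimum at the reactant end of the path.

I begin at the reactant end and look at the hydroxyl hydrogen, at its distance to C6, and at the ring bond. In the calculation, at 2% of the stretch of the path in which the bonds change the electronic energy at B3LYP-D3(BJ)/def2-SVP in the gas phase is 28.4 kcal/mol above the minimum at the reactant end of the path, with C6-H7 at 2.28 Å (bond order 0.00), O7-H7 at 0.97 Å (0.83), C6-C1 at 1.94 Å (0.81).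

Next I look for the top. The transition state comes at 28% of the stretch of the path in which the bonds change. I keep my eyes on the same three bonds there, and the computed path shows that at 28% of the stretch of the path in which the bonds change the electronic energy at B3LYP-D3(BJ)/def2-SVP in the gas phase is 72.1 kcal/mol above the minimum at the reactant end of the path, with C6-H7 at 1.66 Å (bond order 0.12), O7-H7 at 1.32 Å (0.26), C6-C1 at 2.01 Å (0.43).

How do the bonds compare at that point? At the transition state, C6-H7 is less advanced than O7-H7. Likewise, at the transition state, C6-H7 is less advanced than C6-C1. As for the position of the saddle point, judged by how far the bond changes have come, the transition state is central.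

I also want the mark at which each bond has changed by one part in two. O7-H7 is half changed at 23% of the stretch of the path in which the bonds change, and C6-C1 is half changed at 27% of that stretch. For the new bond to hydrogen, C6-H7 is half changed at 46% of that stretch.

Now I move past the top. What is left between H7 and the oxygen? What does C6 hold? On the product side, at 52% of the stretch of the path in which the bonds change the electronic energy at B3LYP-D3(BJ)/def2-SVP in the gas phase is 39.9 kcal/mol above the minimum at the reactant end of the path, with C6-H7 at 1.15 Å (bond order 0.57), O7-H7 at 1.83 Å (0.00), C6-C1 at 2.09 Å (0.13).

Is there a halt anywhere? The path has a single stage.

That leaves the height. The path's own top corresponds to a barrier of 72.1 kcal/mol in electronic energy above the minimum at the reactant end of the path at B3LYP-D3(BJ)/def2-SVP in the gas phase. With the energy taken again on the same geometries, the calculation gives a barrier of 76.2 kcal/mol in electronic energy above the minimum at the reactant end of the path at ωB97M-V/def2-TZVP//B3LYP-D3(BJ)/def2-SVP in the gas phase.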